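Let us begin with what the forecaster could see, and what not. On the board stood the reaction `C[C:6]#[C:8][CH2:4][C:2](N)=O>>C[C:6](=[C:8]=[CH2:4])[C:2](N)=O`, the bonds that change, and the method to be used; no computed number stood there. We can read the same drawing. The reactant `C[C:6]#[C:8][CH2:4][C:2](N)=O` carries the amide carbon C2 on the methylene carbon C4. In the product `[CH2:4]=[C:8]=[C:6](C)[C:2](N)=O` that same carbon C2 is attached to C6, the carbon that also bears the methyl group. C2-C6 forms and C4-C2 breaks. C8 lies between C4 and C6, and the reacting atoms close a ring of four at the transition state.

The forecaster reasoned that no catalyst, charge or radical is at hand to help. It reasoned that the amide carbon would have to slide across in one motion, and that it would be partly bonded to both C4 and C6 on the way. To the forecaster such a shift of a carbon group across three carbons was electronically disfavoured for a neutral closed-shell molecule. The forecaster thought that the carbonyl group could help somewhat by accepting density. The forecaster judged that bending the linear alkyne and the bridged bonding would still be very costly, and it concluded that the barrier should be that of a nearly forbidden thermal shift. On position, the forecaster argued that reactant and product should lie close in energy, so that the bridged saddle point should fall at the midpoint. The forecaster pictured both bonds as stretched to much the same length, and it thought that the breaking one would be a little the shorter.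

Now we go to the calculation, geometry to begin with. For the new bond, the optimised saddle point has C2-C6 at 2.09 Å at the transition state. On that distance, the forecast of 2.10 Å for C2-C6 is 0.01 Å longer than the calculated value and counts as a hit. The departing bond starts from C4-C2 at 1.54 Å at the reactant end of the path, and the saddle point shows C4-C2 at 2.25 Å at the transition state. The forecast of 2.05 Å for C4-C2 is 0.20 Å shorter than the calculated value. The guess that the breaking bond would be a little the shorter does not hold: at the saddle point it is longer than the forming one.

How far have the two bonds come? A word on definitions: bond orders are Wiberg bond orders in the IAO basis and charges are IAO charges, at B3LYP-D3(BJ)/def2-SVP. We find that C4-C2 has made 77% of its change in bond order at the transition state, while C2-C6 has made 25% of its change in bond order. Averaging over the pair, on average the two forming and breaking bonds stand at 51% of their change in bond order. As to where the saddle point lies, the blind forecast that the transition state would be central holds: the saddle point is central.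

That leaves the height. Our convention: barriers are counted from the minimum at the reactant end of the path; unless something else is named they are given in electronic energy, in the gas phase, at ωB97M-V/def2-TZVP//B3LYP-D3(BJ)/def2-SVP. The climb comes out as an 82.7 kcal/mol barrier in electronic energy above the minimum at the reactant end of the path at ωB97M-V/def2-TZVP//B3LYP-D3(BJ)/def2-SVP in the gas phase. Against this number, the blind forecast of 52.0 kcal/mol for the barrier in electronic energy above the minimum at the reactant end of the path at ωB97M-V/def2-TZVP//B3LYP-D3(BJ)/def2-SVP in the gas phase lies 30.7 kcal/mol under the calculated value.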